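`[CH:2]#[N+:7][CH2-:4].COC[C:5]#[CH:8]>>COC[C:5]1=[CH:8][CH2:4][N:7]=[CH:2]1`

`[CH:2]#[N+:7][CH2-:4].COc1ccc([C:5]#[CH:8])cc1>>COc1ccc([C:5]2=[CH:8][CH2:4][N:7]=[CH:2]2)cc1`

One class holds both reactions shown: taken from left to right as drawn, either one is a 1,3-dipolar cycloaddition of a nitrile ylide to an alkyne.

The one change between the two reactions is the group on C5: a methoxymethyl group in the methoxymethyl member, a 4-methoxyphenyl group in the 4-methoxyphenyl member. Each left-hand side holds two molecules: the nitrile ylide, with its carbon-nitrogen triple bond between C2 and N7 and its methylene end C4 on N7, and a terminal alkyne, whose triple bond joins C5 and C8. N7 carries a positive formal charge and C4 a negative one. Each right-hand side is one molecule, a five-membered ring with one nitrogen atom and no formal charges. C2-C5 and C4-C8 are the new bonds. C5-C8 drops to a double bond, and the carbon-nitrogen triple bond stands as a double bond in the ring. No bond between two atoms is gone altogether. The group sits directly on C5, an atom whose bonds change, on both sides: on an alkyne carbon at the left, on a ring carbon at the right. The methoxy oxygen stands further off from C5, across the methylene carbon in the methoxymethyl member and across the benzene ring in the 4-methoxyphenyl member.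

The reaction energies compared come from the single level B3LYP-D3(BJ)/def2-SVP, for the gas phase; which member has the lower, that is the more negative, reaction energy is said only for differences above 1.0 kcal/mol; the structures of reactants and products were optimised once, at B3LYP-D3(BJ)/def2-SVP, and their harmonic frequencies come from that level too; either member's reaction energy is a difference between the separate, relaxed molecules of the two sides: right-hand side less left-hand side; free energy is meant at 298.15 K, with each molecule as an ideal gas at 1 atm; two molecules end as one in both reactions: translation and rotation are given up for vibration, a loss of entropy that the free energy counts and the electronic energy does not. In electronic energy the reaction energy of the methoxymethyl member is -93.7 kcal/mol and that of the 4-methoxyphenyl member -91.6 kcal/mol; the two differ by 2.1 kcal/mol, with the methoxymethyl member the lower. The reaction energies in free energy are -75.0 kcal/mol (the methoxymethyl member) and -72.9 kcal/mol (the 4-methoxyphenyl member); the difference comes to 2.1 kcal/mol, and the lower value belongs to the methoxymethyl member. On paper, the 4-methoxyphenyl member's reaction forwards and the methoxymethyl member's backwards add up to an exchange, whose energy is the 4-methoxyphenyl member's reaction energy less the methoxymethyl member's. The step from electronic energy to free energy changes the reaction energy of the methoxymethyl member by +18.7 kcal/mol and that of the 4-methoxyphenyl member by +18.7 kcal/mol: the difference stays at +2.1 kcal/mol, the same to the tenth. In this class, where 330 pairs of 305 reactions are counted, a pair's difference changes by a median of 0.4 kcal/mol, against 19.2 kcal/mol for a reaction energy alone, both as sizes; in eight pairs out of ten the change is 0.8 kcal/mol or less; for the 193 pairs that can be ranked in electronic energy, the ranking in free energy is the same in 169, reversed in none and too close to call in 24; the pairs counted for the class include this pair. Given a further pair from this class, take the difference in free energy to be its value in electronic energy: within 0.8 kcal/mol of that value eight times out of ten; the ranking is kept in 169 of 193 ranked pairs; a difference changes by 0.4 kcal/mol in the median, a reaction energy on its own shifts by 19.2 kcal/mol: at least twice as much; the counts compare one setting with the other and give no verdict on the harmonic treatment. In this pair the difference is the same to the tenth at both settings, within the rule's 0.8 kcal/mol; the methoxymethyl member stays the lower member, in electronic energy and in free energy.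

How often such an estimate holds was counted on some computed cases of the class; for further cases it may hold less often.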